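`CO[C:8](=[CH2:2])[O:5][CH2:9][C:3]#[C:1]Cc1ccccc1`

One group differs between the two reactions, and I start there: the group on C1. One member carries benzyl, which puts a methylene between C1 and the phenyl ring. The other carries 3-cyanophenyl, which puts the ring straight on C1, with a cyano group on that ring.

I write the benzyl step out: `CO[C:8](=[CH2:2])[O:5][CH2:9][C:3]#[C:1]Cc1ccccc1>>CO[C:8]([CH2:2][C:1](Cc1ccccc1)=[C:3]=[CH2:9])=[O:5]`. The other member starts from `[CH2:2]=[C:8](OC)[O:5][CH2:9][C:3]#[C:1]c1cccc(C#N)c1`. I read the drawing in each member. C2-C1 forms. O5-C9 breaks. C8-O5 rises to a double bond, C2-C8 drops to a single bond, C1-C3 drops from a triple to a double bond, and C9-C3 rises to a double bond. The product carries an allene, with C1, C3 and C9 in a row. The reacting atoms form a ring of six atoms at the transition state.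

The change therefore sits directly on an atom that gains a bond. That leaves me with questions. What happens to the barrier? How far has the new bond on C1 come in each member? How far has the breaking bond come? How evenly do the bonds change?

I take the barrier now. For the energies, the level is ωB97M-V/def2-TZVP//B3LYP-D3(BJ)/def2-SVP in the gas phase, the energies are given in electronic energy and a barrier is counted from the minimum at the reactant end of the path, unless something else is named. In the calculation, going from the benzyl member to the 3-cyanophenyl member raises the barrier in electronic energy above the minimum at the reactant end of the path at ωB97M-V/def2-TZVP//B3LYP-D3(BJ)/def2-SVP in the gas phase by 1.3 kcal/mol, from 21.9 kcal/mol to 23.2 kcal/mol.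

Now I look at each transition state. Charges are IAO charges and bond orders are Wiberg bond orders in the IAO basis, at B3LYP-D3(BJ)/def2-SVP. As for their position on the path, the transition state is early in both members.

I go bond by bond. C2-C1 comes next, with the changed group on C1. Then comes O5-C9, and then the charges on the reacting atoms. Setting the two members side by side, the two members are about the same in the mean share of their change in bond order that the two forming and breaking bonds have made, the charge on C2, the charge on O5, the charge on C9, the charge on C1 and the synchronicity, all at the transition state.

Where does each step end? The computed result is that the reaction energy in electronic energy between the minima at the two ends of the path at ωB97M-V/def2-TZVP//B3LYP-D3(BJ)/def2-SVP in the gas phase for the benzyl member, -41.1 kcal/mol, and that for the 3-cyanophenyl member, -40.8 kcal/mol, are about the same.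

One more pair of barriers remains, taken at the level of the geometries. The benzyl member has a barrier of 17.2 kcal/mol in electronic energy above the minimum at the reactant end of the path at B3LYP-D3(BJ)/def2-SVP in the gas phase for the benzyl member. The 3-cyanophenyl member has a barrier of 18.6 kcal/mol in electronic energy above the minimum at the reactant end of the path at B3LYP-D3(BJ)/def2-SVP in the gas phase for the 3-cyanophenyl member.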